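`CC(=O)C1(C(C)=O)CC[C:6](=[O+:9][O-:5])CC1`

Which bonds have to be made and broken between C6, O5 and O9 in `CC(=O)C1(C(C)=O)CC[C:6](=[O+:9][O-:5])CC1>>CC(=O)C1(C(C)=O)CC[C:6]2(CC1)[O:9][O:5]2`, and what barrier does the calculation give?

The step drawn here, read from left to right, is a closure of a carbonyl oxide to a dioxirane.

One bond has to be made, C6-O5, and C6-O9 drops to a single bond; no bond has to break. The reactant is built on a six-membered carbocycle. C6 is one of its ring carbons and carries the carbonyl oxide unit: it is double-bonded to O9, and O9 is single-bonded to O5. O9 bears the formal positive charge and O5 the formal negative charge. The other two neighbours of C6 are ring methylene groups, and C6 has no hydrogen. The ring carbon opposite C6 bears two acetyl groups. In the product, O5 has closed onto C6, so a new three-membered ring of C6, O9 and O5 stands on the six-membered ring, with C6 as the spiro centre. C6 now bears two single bonds to oxygen, and O5 and O9 are both neutral.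

Geometries from B3LYP-D3(BJ)/def2-SVP; on them electronic energies in the gas phase, barriers from the reactant at its lowest located minimum. This step's barrier reads 26.3 kcal/mol at B3LYP/def2-SVP and 26.1 kcal/mol at B3LYP-D3(BJ)/def2-SVP, a move by -0.2 kcal/mol. For that change the class's median is 0.0 kcal/mol over 32 steps computed alike; eight of ten lie between -0.9 kcal/mol and +0.3 kcal/mol; this step lies inside that span. A small median move, 0.0 kcal/mol: the allowance is what to mind; the B3LYP-D3(BJ)/def2-SVP barrier of a next step computed alike is estimated from its B3LYP/def2-SVP barrier by adding the class's median, and 0.9 kcal/mol is the allowance: eight of ten or more of the steps counted came within the allowance. Left as they are, this step's two barriers are 0.2 kcal/mol apart; counting the median in, the sum is 26.3 kcal/mol, the distance 0.2 kcal/mol: within the allowance. The 32 steps counted do not include this step.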